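In `CO[C:5]1=[CH:9]C[CH:2]=[CH:1]1.FC[CH:8]=[O:6]>>CO[C:5]1=[CH:1][C@H:2]2C[C@@H:9]1[O:6][C@@H:8]2CF`, a methoxy group sits on C5, next to the reacting carbon C9, and a fluoromethyl group sits on the reacting carbonyl carbon C8. The other reacting carbon of the ring, C2, is joined to C9 through a methylene group, and C1 links C2 to C5. That ring has five atoms. C2-C8 and C9-O6 are the two bonds that form. In the same step C8-O6 drops to a single bond, C5-C9 and C2-C1 each drop to a single bond, and C1-C5 rises to a double bond. At the transition state the reacting atoms form a ring of six atoms, on the exo path. The step drawn here, read from left to right, is a hetero-Diels-Alder reaction of a diene with a heterodienophile.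

The forecaster reasoned that an electron-rich cyclic diene locked in its reactive conformation should meet an activated, electron-poor aldehyde over a lower barrier than a plain aldehyde would face. It reasoned that spending a strong carbon-oxygen pi bond on a bicyclic framework should limit the energy released below that of an all-carbon cycloaddition.

The next question is how high the barrier stands. Unless something else is named, an energy here is an electronic energy at ωB97M-V/def2-TZVP on geometries from B3LYP-D3(BJ)/def2-SVP in the gas phase and a barrier is counted from the separated molecules. The calculation gives a barrier of 21.2 kcal/mol at ωB97M-V/def2-TZVP//B3LYP-D3(BJ)/def2-SVP in the gas phase, in electronic energy, above the separated molecules. Concerning this height, the blind forecast of 20.0 kcal/mol for the barrier in electronic energy above the separated molecules at ωB97M-V/def2-TZVP//B3LYP-D3(BJ)/def2-SVP in the gas phase was 1.2 kcal/mol too low, which counts as a hit.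

The same saddle point can be quoted in other kinds of energy. Zero-point energy comes next, with a barrier of 23.9 kcal/mol at ωB97M-V/def2-TZVP//B3LYP-D3(BJ)/def2-SVP in the gas phase, in electronic energy with zero-point energy, above the separated molecules. The enthalpy scale shows a barrier of 22.9 kcal/mol at ωB97M-V/def2-TZVP//B3LYP-D3(BJ)/def2-SVP in the gas phase, in enthalpy, above the separated molecules. The free energy of activation is the difference in free energy between the transition state and the reactants in their standard state. The harmonic treatment yields a barrier of 37.2 kcal/mol at ωB97M-V/def2-TZVP//B3LYP-D3(BJ)/def2-SVP in the gas phase, in free energy (harmonic, 1 atm), above the separated molecules. Treating the low modes after Grimme yields a barrier of 37.5 kcal/mol at ωB97M-V/def2-TZVP//B3LYP-D3(BJ)/def2-SVP in the gas phase, in free energy (low modes after Grimme, 1 atm), above the separated molecules. The change of standard state brings a barrier of 35.3 kcal/mol at ωB97M-V/def2-TZVP//B3LYP-D3(BJ)/def2-SVP in the gas phase, in free energy (harmonic, 1 M), above the separated molecules, and beside it stands a barrier of 35.6 kcal/mol at ωB97M-V/def2-TZVP//B3LYP-D3(BJ)/def2-SVP in the gas phase, in free energy (low modes after Grimme, 1 M), above the separated molecules.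

The geometries can also be kept while the method changes. Level after level on the same structures (the saddle point and the minima on both sides, from B3LYP-D3(BJ)/def2-SVP), the barrier in electronic energy above the separated molecules in the gas phase reads 16.1 kcal/mol at B3LYP-D3(BJ)/def2-SVP, 21.6 kcal/mol at B3LYP/6-31G(d), 14.8 kcal/mol at B3LYP-D3(BJ)/6-31G(d), 22.0 kcal/mol at M06-2X/def2-TZVP and 21.2 kcal/mol at ωB97M-V/def2-TZVP. Set against the level of the geometries, going from B3LYP-D3(BJ)/def2-SVP to B3LYP/6-31G(d)//B3LYP-D3(BJ)/def2-SVP, in electronic energy in the gas phase, raises the barrier, counted from the separated molecules, by 5.5 kcal/mol. In the same comparison, going from B3LYP-D3(BJ)/def2-SVP to B3LYP-D3(BJ)/6-31G(d)//B3LYP-D3(BJ)/def2-SVP, in electronic energy in the gas phase, lowers the barrier, counted from the separated molecules, by 1.3 kcal/mol. Likewise, going from B3LYP-D3(BJ)/def2-SVP to M06-2X/def2-TZVP//B3LYP-D3(BJ)/def2-SVP, in electronic energy in the gas phase, raises the barrier, counted from the separated molecules, by 5.9 kcal/mol.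

Continuum solvent comes last. For the first model, the barrier, counted from the separated molecules, moves by 0.2 kcal/mol on the way from the gas phase into a conductor-like polarizable continuum model of toluene, at B3LYP-D3(BJ)/def2-SVP, in electronic energy: the two values count as about the same. Next, the barrier, counted from the separated molecules, moves by 1.0 kcal/mol on the way from the gas phase into the SMD (solvation model based on density) continuum model of toluene, at B3LYP-D3(BJ)/def2-SVP, in electronic energy: the two values count as about the same. In the more elaborate pair of runs on the second solvent, the barrier, counted from the separated molecules, moves by 0.3 kcal/mol on the way from the gas phase into a conductor-like polarizable continuum model of acetonitrile, at B3LYP-D3(BJ)/def2-SVP, in electronic energy: the two values count as about the same. Finally, the barrier, counted from the separated molecules, rises by 1.1 kcal/mol on the way from the gas phase into the SMD (solvation model based on density) continuum model of acetonitrile, at B3LYP-D3(BJ)/def2-SVP, in electronic energy.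

The step leads on to the bicyclic product. The path ends with a reaction energy of -6.0 kcal/mol at ωB97M-V/def2-TZVP//B3LYP-D3(BJ)/def2-SVP in the gas phase, in electronic energy, between the minima at the two ends of the path. The geometry's own level gives a reaction energy of -2.8 kcal/mol at B3LYP-D3(BJ)/def2-SVP in the gas phase, in electronic energy, between the minima at the two ends of the path. The two sides as free molecules show a reaction energy of -14.5 kcal/mol at ωB97M-V/def2-TZVP//B3LYP-D3(BJ)/def2-SVP in the gas phase, in electronic energy, between the separate, relaxed molecules of the two sides. The blind forecast of -17.0 kcal/mol for the reaction energy in electronic energy between the separate, relaxed molecules of the two sides at ωB97M-V/def2-TZVP//B3LYP-D3(BJ)/def2-SVP in the gas phase was 2.5 kcal/mol too low.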